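`CC(=O)OC[C@:7]1(c2ccccc2)[CH2:4][C:9](=O)[O:5]1`

C4-C9 and C7-O5 are the two bonds that have to break in `CC(=O)OC[C@:7]1(c2ccccc2)[CH2:4][C:9](=O)[O:5]1>>CC(=O)OC[C:7](c1ccccc1)=[CH2:4].O=[C:9]=[O:5]`. The step drawn here, read from left to right, is a loss of carbon dioxide from a beta-lactone ([2+2] cycloreversion to an alkene). The reactant, `CC(=O)OC[C@:7]1(c2ccccc2)[CH2:4][C:9](=O)[O:5]1`, is one molecule with a four-membered ring of three carbons and one oxygen. In that ring C7 is bonded to C4 and to O5, and C9 is bonded to C4 and to O5. C9 also carries a carbonyl oxygen outside the ring, and C4 is a ring methylene with two hydrogens. C7 is the stereocentre of the reactant as drawn: beyond its two ring bonds it carries a phenyl ring and a methylene group bonded to the ester oxygen of an acetate. The product side has two separate molecules, the alkene `[CH2:4]=[C:7](COC(C)=O)c1ccccc1` and carbon dioxide `O=[C:9]=[O:5]`. The ring atoms divide between them: C4 and C7 end in the alkene, C9 and O5 in carbon dioxide. On the product side no atom pair is joined that was not already joined in the ring. C4-C7 rises to a double bond. The C4 end of that alkene carries two hydrogens, and the C7 end carries the phenyl ring and the acetate-bearing methylene group, with no stereocentre left at C7. O5-C9 rises to a double bond too, and C9 then has two double bonds to oxygen, one to O5 and one to the former carbonyl oxygen. The energies are electronic, in the gas phase; reaction energies are differences between the separate, relaxed molecules of the two sides; the geometries come from B3LYP-D3(BJ)/def2-SVP and stay the same at both levels. The reaction energy of this step is -13.6 kcal/mol at B3LYP/def2-SVP, -8.4 kcal/mol at B3LYP-D3(BJ)/def2-SVP; that is a shift of +5.2 kcal/mol. In this class, with 172 steps counted, the shift has a median of +4.2 kcal/mol, eight of ten from +3.4 kcal/mol to +4.8 kcal/mol; this step, one of those counted, lies over that span. As to a further step of the class, its reaction energy at B3LYP/def2-SVP plus 4.2 kcal/mol stands for the one at B3LYP-D3(BJ)/def2-SVP, allowing 0.8 kcal/mol, as far as that span reaches from the median; that margin is on the change of level alone. Worked on this step, -13.6 kcal/mol plus 4.2 kcal/mol makes -9.4 kcal/mol, against -8.4 kcal/mol at B3LYP-D3(BJ)/def2-SVP, 1.0 kcal/mol away, outside the margin.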